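`c1cc(-c2c[c:4]([O:6][CH2:9][CH:10]=[CH2:11])[cH:1][cH:5][cH:8]2)ccn1`

A: C4 of the ring carries the ether oxygen O6, and O6 carries the allyl chain C9, C10, C11, with its double bond between C10 and C11. C1 is the ring carbon next to C4 and bears a hydrogen, C5 and C8 come next round the ring, and the pyridine ring hangs on the carbon next to C8. The reaction as drawn is `c1cc(-c2c[c:4]([O:6][CH2:9][CH:10]=[CH2:11])[cH:1][cH:5][cH:8]2)ccn1>>C1=C(c2ccncc2)[CH:8]=[CH:5][C@@H:1]([CH2:11][CH:10]=[CH2:9])[C:4]1=[O:6]`.

B: Which bonds does the drawing change?

A: C1-C11 forms and O6-C9 breaks. C4-O6 rises to a double bond, C9-C10 rises to a double bond, and C10-C11 drops to a single bond. The step drawn here, read from left to right, is a Claisen-type [3,3]-sigmatropic rearrangement of an allyl vinyl or allyl aryl ether, sulfide or amine.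

B: What would one expect from these structures alone?

A: The forecaster reasoned that the product should lie above the reactant, so the transition state should lie late. It reasoned that carbonyl character growing at C4 should aid the cleavage of O6-C9, so O6-C9 should change before C1-C11. It expected a single stage through one transition state, since a stepwise ionic or radical path would cost far more energy. The forecaster judged that the barrier should be set by the chair ring of six atoms and by the loss of the intact benzene ring.

B: Then to the calculation. Which bonds do we watch along the path?

A: O6-C9 and C1-C11, the two drawn as breaking and forming. Here the level is B3LYP-D3(BJ)/def2-SVP in the gas phase, energies are told in electronic energy and a barrier is measured from the minimum at the reactant end of the path, save where something else is named. The charges are IAO charges and the bond orders are of Wiberg's kind, in the IAO basis.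

B: Give me C1-C11 and O6-C9 at a point on the climb.

A: For those two bonds, at 26% of the stretch of the path in which the bonds change, the electronic energy at B3LYP-D3(BJ)/def2-SVP in the gas phase is 26.2 kcal/mol above the minimum at the reactant end of the path, with C1-C11 at 2.45 Å (bond order 0.12), O6-C9 at 1.79 Å (0.65).

B: Where does the transition state lie?

A: The transition state lies at 54% of the stretch of the path in which the bonds change. The blind forecast that the transition state would be late does not hold: at the transition state the two forming and breaking bonds stand, on average, at 55% of their change in bond order; under 40% counts as early and over 60% as late, so it is central; the per cent of the stretch measures something else, the place on the way.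

B: How high is it?

A: The calculation gives a 40.1 kcal/mol barrier above the minimum at the reactant end of the path, in electronic energy at ωB97M-V/def2-TZVP//B3LYP-D3(BJ)/def2-SVP in the gas phase. The path's own profile has a 34.4 kcal/mol barrier above the minimum at the reactant end of the path, in electronic energy at B3LYP-D3(BJ)/def2-SVP in the gas phase. The blind forecast of 34.0 kcal/mol for the barrier in electronic energy above the minimum at the reactant end of the path at B3LYP-D3(BJ)/def2-SVP in the gas phase lies 0.4 kcal/mol under the calculated value and counts as a hit.

B: Do the two bonds change together or one after the other?

A: O6-C9 has made half of its change by 40% of the stretch of the path in which the bonds change, and C1-C11 has made half of its change by 62% of that stretch. The blind forecast that O6-C9 would change before C1-C11 along the path holds: along the path O6-C9 changes before C1-C11.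

B: How many stages does the path have?

A: The forecast that the path would run in one stage holds: the path runs in one stage.

B: And C1-C11 and O6-C9 on the far side of the saddle?

A: Looking at C1-C11 and O6-C9 again, at 73% of the stretch of the path in which the bonds change, the electronic energy at B3LYP-D3(BJ)/def2-SVP in the gas phase is 30.9 kcal/mol above the minimum at the reactant end of the path, with C1-C11 at 1.97 Å (bond order 0.62), O6-C9 at 2.31 Å (0.13). The path goes on beyond the point at 73% of that stretch: the energy there is still 18.3 kcal/mol above the minimum at the product end of the path. The calculation gives a reaction energy of 12.6 kcal/mol between the minima at the two ends of the path, in electronic energy at B3LYP-D3(BJ)/def2-SVP in the gas phase.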